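Two bonds have to be made in `C/[N:1]=[N+:3](\C)[N-:5]C(=O)C(F)(F)F.CCO[C:8]#[CH:7]>>CCO[C:8]1=[CH:7][N:1](C)[N:3](C)[N:5]1C(=O)C(F)(F)F`: N1-C7 and N5-C8. Two drawn bonds give up one line each: N1-N3 drops to a single bond and C7-C8 drops to a double bond. Nothing has to be broken outright, since every bond of the two reactants remains in the product at some order. N3-N5 is drawn as a single bond on both sides of the arrow.

One reactant is a chain of three nitrogens. N1 carries a methyl group and is double-bonded to N3. N3 carries the second methyl group and a positive formal charge. N5 carries a negative formal charge and the trifluoroacetyl group, bound through its carbonyl carbon. The other reactant is a terminal alkyne: C8 carries the ethoxy group through its oxygen, C7 carries a hydrogen, and a triple bond joins the two carbons.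

The two ends of the nitrogen chain meet the two ends of the triple bond. N1 joins C7, the carbon with the hydrogen, and N5 joins C8, the carbon with the ethoxy group. The middle atom N3 takes on no new partner: it stays between N1 and N5 and keeps its methyl group.

In the product as drawn, N1, N3, N5, C8 and C7 make up a five-membered ring. C7 and C8 are joined by a double bond, the ethoxy group is still on C8, and the hydrogen is still on C7. Each of the three nitrogens is drawn with three single bonds and no formal charge.

At the transition state the reacting atoms form a ring of five atoms. How high is this saddle point?

Each number in a solvent rests on single points at the gas-phase geometries, in electronic energy at B3LYP-D3(BJ)/def2-SVP, and is set against the gas phase; the barrier is counted from the complex of the two partners; up to 0.5 kcal/mol counts as about the same. For this step the calculation gives a barrier of 15.5 kcal/mol in the gas phase. In the conductor-like model acetonitrile lowers the barrier by 0.9 kcal/mol and toluene lowers it by 0.4 kcal/mol: the second counts as about the same as in the gas phase. In SMD acetonitrile lowers the barrier by 1.2 kcal/mol and toluene lowers it by 0.9 kcal/mol. Which of the two continuum models is used, the conductor-like one or SMD, moves the barrier by no more than 0.5 kcal/mol for either solvent. The charges are IAO charges. The labelled atoms are the three chain nitrogens N1, N3 and N5 and the two alkyne carbons C7 and C8; at them N1-C7 and N5-C8 form, N1-N3 drops to a single bond, C7-C8 drops to a double bond, and N3-N5 is the single bond between N3 and N5 on both sides as drawn. The labelled atoms bear 0.26 e less charge, whatever its sign, at the transition state than at the reactant end of the path. Of every 100 steps computed alike whose labelled atoms bear over 0.10 e less charge, signs aside, at the transition state, acetonitrile in the conductor-like model lowers the barrier in 31, leaves it about the same in 35 and raises it in 34: this step is one of the 31 with the lower barrier; in SMD acetonitrile lowers this step's barrier.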